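Two new bonds have to be made in `C=C[C:5]#[N+:7][O-:4].COC[C:8](C(F)F)=[O:1]>>C=C[C:5]1=[N:7][O:4][C@@:8](COC)(C(F)F)[O:1]1`: C5-O1 and O4-C8. As drawn, from left to right, this step is a 1,3-dipolar cycloaddition of a nitrile oxide to a carbonyl group.

Start with the left side of the arrow. C5 carries the vinyl group and is drawn with a triple bond to N7, which holds the formal plus charge, while O4 holds the formal minus charge. In the ketone, C8 carries the methoxymethyl group and the difluoromethyl group and has a double bond to O1. On the right side, O1-C8 drops to a single bond, and C5-N7 is drawn as a double bond. The product `C=C[C:5]1=[N:7][O:4][C@@:8](COC)(C(F)F)[O:1]1` has a five-membered ring made of C5, N7, O4, C8 and O1.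

How high is the pass between these two sides? One saddle point can carry several numbers, so which kind of energy goes with which number, and where does each count begin?

Take the bare number first: energies are given in electronic energy at ωB97M-V/def2-TZVP//B3LYP-D3(BJ)/def2-SVP in the gas phase, unless something else is named, and a barrier is counted from the separated molecules. In the calculation, the step carries a 7.5 kcal/mol barrier in electronic energy above the separated molecules at ωB97M-V/def2-TZVP//B3LYP-D3(BJ)/def2-SVP in the gas phase. With zero-point energy included, the step has an 8.5 kcal/mol barrier in electronic energy with zero-point energy above the separated molecules at ωB97M-V/def2-TZVP//B3LYP-D3(BJ)/def2-SVP in the gas phase. Enthalpy places it at a 7.9 kcal/mol barrier in enthalpy above the separated molecules at ωB97M-V/def2-TZVP//B3LYP-D3(BJ)/def2-SVP in the gas phase.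

That brings up the quantity that enters a rate expression: the cost, at a chosen temperature, of reaching the saddle point with all thermal motion counted in. For this step, that count comes to a 21.5 kcal/mol barrier in free energy (harmonic, 1 atm) above the separated molecules at ωB97M-V/def2-TZVP//B3LYP-D3(BJ)/def2-SVP in the gas phase. Going from electronic energy to free energy (harmonic, 1 atm) at B3LYP-D3(BJ)/def2-SVP in the gas phase raises the barrier, counted from the separated molecules, by 14.0 kcal/mol. The treatment of the low modes gives a 22.1 kcal/mol barrier in free energy (low modes after Grimme, 1 atm) above the separated molecules at ωB97M-V/def2-TZVP//B3LYP-D3(BJ)/def2-SVP in the gas phase. The standard state is the next item on the list, and it gives a 19.6 kcal/mol barrier in free energy (harmonic, 1 M) above the separated molecules at ωB97M-V/def2-TZVP//B3LYP-D3(BJ)/def2-SVP in the gas phase. Both choices applied at once give a 20.2 kcal/mol barrier in free energy (low modes after Grimme, 1 M) above the separated molecules at ωB97M-V/def2-TZVP//B3LYP-D3(BJ)/def2-SVP in the gas phase.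

All of these begin from the two molecules far apart. Two partners can also meet first and form a complex, and that minimum offers a second place to begin the count. From there, the step shows a 15.1 kcal/mol barrier in electronic energy above the complex of the two partners at ωB97M-V/def2-TZVP//B3LYP-D3(BJ)/def2-SVP in the gas phase. The free-energy count from the same place comes to a 16.9 kcal/mol barrier in free energy (harmonic, 1 atm) above the complex of the two partners at ωB97M-V/def2-TZVP//B3LYP-D3(BJ)/def2-SVP in the gas phase.

How far apart do the two starting points lie? Counted from the complex of the two partners the barrier in electronic energy at B3LYP-D3(BJ)/def2-SVP in the gas phase is 10.6 kcal/mol higher than counted from the separated molecules. Keep basis-set superposition in mind: with a double-zeta basis, partners that sit close use each other's basis functions, so the complex and the saddle point both come out a few kcal/mol too low relative to the separated molecules.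

Where does the step lead once the ring is closed? The step has a reaction energy of -36.8 kcal/mol in electronic energy between the minima at the two ends of the path at ωB97M-V/def2-TZVP//B3LYP-D3(BJ)/def2-SVP in the gas phase. The path shows a reaction energy of -27.3 kcal/mol in electronic energy between the minima at the two ends of the path at B3LYP-D3(BJ)/def2-SVP in the gas phase.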